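`C/[N:5]=[N+:8](\C)[N-:2]C.[CH2:1]=[CH2:6]>>C[N:5]1[N:8](C)[N:2](C)[CH2:6][CH2:1]1`

`COC(=O)[N-:2]/[N+:8](C)=[N:5]/C.[CH2:1]=[CH2:6]>>COC(=O)[N:2]1[N:8](C)[N:5](C)[CH2:1][CH2:6]1`

The pair shown is made of two reactions of a single class: from left to right as drawn, a 1,3-dipolar cycloaddition of an azimine to an alkene each time.

The methyl member and the methoxycarbonyl member share one left-hand partner, ethene, with its double bond C1-C6, and a chain of three nitrogen atoms, N5, N8 and N2, in the other partner. In that chain N5 is doubly bonded to N8, N8 bears a formal positive charge and N2 a formal negative charge. On the right-hand side of each reaction stands one neutral molecule, a saturated ring of five atoms in the sequence N5, N8, N2, C6, C1. The right-hand side has two bonds that the left-hand side lacks: N5-C1 and N2-C6 form. C1-C6 drops to a single bond, N5-N8 drops to a single bond, and the formal charges on N8 and N2 are gone. The one changed group stands on N2: a methyl group in the methyl member, and in the methoxycarbonyl member a methoxycarbonyl group, attached through its carbonyl carbon. On the left-hand side this group sits directly on the negatively charged end of the chain. On the right-hand side it sits directly on the ring atom N2, which is bonded to C6 and N8.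

Only the medium changes; the reaction energies stay electronic and at B3LYP-D3(BJ)/def2-SVP; one definition serves both members: right-hand side less left-hand side, taken between the separate, relaxed molecules of the two sides; two reaction energies within 1.0 kcal/mol of each other are too close to call; otherwise the more negative one is named as the lower; reactants and products keep their gas-phase structures, and the solvent model is applied to these in a single-point calculation.

The methyl member's reaction energy in the gas phase amounts to -32.4 kcal/mol, the methoxycarbonyl member's to -47.7 kcal/mol: a difference of 15.3 kcal/mol, and the methoxycarbonyl member lies lower.

The reaction energies in a conductor-like polarizable continuum model of toluene are -30.5 kcal/mol (the methyl member) and -45.3 kcal/mol (the methoxycarbonyl member), so that the methoxycarbonyl member lies 14.8 kcal/mol lower.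

Subtracting the methyl member's reaction energy from the methoxycarbonyl member's gives the energy of a formal exchange: the methoxycarbonyl member's reaction forwards, the methyl member's backwards.

From the gas phase to the conductor-like model of toluene, +1.9 kcal/mol is the shift of the methyl member's reaction energy and +2.4 kcal/mol that of the methoxycarbonyl member's; the difference reads -15.3 kcal/mol in the gas phase and -14.8 kcal/mol in the conductor-like model of toluene and so changes by 0.5 kcal/mol.

The count for this class covers 289 pairs built from 214 reactions: one reaction energy shifts by 3.3 kcal/mol and a pair's difference by 0.5 kcal/mol (median sizes); in eight pairs out of ten the difference changes by 0.9 kcal/mol at most; a lower member can be named in the gas phase in 224 pairs: in the conductor-like model of toluene the same member is lower in 207, the other in none, and the call is too close in 17; that count includes this pair.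

If a further pair from the class is to be judged, take the difference as it stands in the gas phase and use that value in the conductor-like model of toluene: eight pairs out of ten stay within 0.9 kcal/mol; of the 224 ranked pairs the ranking survives in 207; the 0.5 kcal/mol of a difference compares with 3.3 kcal/mol for a reaction energy on its own: at least double; the accuracy of the continuum model is not what these counts test.

For this pair the rule is off by 0.5 kcal/mol, a miss within the 0.9 kcal/mol that covers eight pairs in ten; the ranking is the same both times: the methoxycarbonyl member lies lower in the gas phase and in the conductor-like model of toluene.

How often such an estimate holds was counted on some computed cases of the class; for further cases it may hold less often.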